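Two bonds have to be made in `C=C[C:7]#[N+:3][O-:9].COC(=O)[C:1](F)=[CH2:6]>>C=C[C:7]1=[N:3][O:9][CH2:6][C@:1]1(F)C(=O)OC`: C7-C1 and O9-C6. No bond is drawn as breaking outright. C7-N3 drops to a double bond, and C1-C6 drops to a single bond. N3-O9 is drawn as a single bond on both sides of the arrow.

On the left stands a nitrile oxide, `C=C[C:7]#[N+:3][O-:9]`. Its reacting chain runs C7, N3, O9: C7 is triply bonded to N3, N3 bears a formal positive charge and O9 a formal negative charge. A vinyl group is attached to C7, and its double bond stands unchanged in the product. The partner, `[CH2:6]=[C:1](F)C(=O)OC`, is an alkene with two different ends. C1 carries a fluorine atom and the methyl ester group, and C6 is a bare methylene end.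

Which end of the alkene meets which end of the nitrile oxide? The product `C=C[C:7]1=[N:3][O:9][CH2:6][C@:1]1(F)C(=O)OC` settles that as drawn: C7 is joined to C1, and O9 is joined to C6. The five ring atoms of the product run C7, N3, O9, C6, C1, so a ring closes through both new bonds. C1 thereby becomes a ring carbon with four different neighbours, namely fluorine, the ester carbon, C6 and C7, and it is drawn with one configuration. N3 and O9 carry no formal charge in the product, and C7-N3 is the one double bond of the ring.

Both new bonds belong to the same step. At the saddle point of that step the reacting atoms C7, N3, O9, C6 and C1 form a ring of five atoms, and the ester carbonyl group is s-cis to the reacting C1-C6 double bond. How high is the barrier to this step?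

Energies are electronic, at B3LYP-D3(BJ)/def2-SVP; the barrier is counted from the complex of the two partners; each number in a solvent rests on single points at the gas-phase geometries and is set against the gas phase; 0.5 kcal/mol or less counts as about the same. The calculation gives this cycloaddition a barrier of 16.4 kcal/mol in the gas phase. Acetonitrile raises the barrier by 0.7 kcal/mol in the conductor-like model and raises it by 0.8 kcal/mol in SMD. Toluene raises the barrier by 0.3 kcal/mol in the conductor-like model and raises it by 0.8 kcal/mol in SMD: the first counts as about the same as in the gas phase. In the conductor-like model the barrier comes out about the same in acetonitrile and in toluene: 0.4 kcal/mol apart. Charges are IAO charges. The labelled atoms are, as drawn, C7, N3 and O9 of the nitrile oxide and C1 and C6 of the alkene: at them C7-C1 and O9-C6 form, C7-N3 drops to a double bond and C1-C6 drops to a single bond. At the transition state the labelled atoms bear 0.22 e less charge, signs aside, than at the reactant end of the path. Of every 100 steps computed alike whose labelled atoms bear over 0.10 e less charge, signs aside, at the transition state, acetonitrile in the conductor-like model lowers the barrier in 31, leaves it about the same in 36 and raises it in 33: this step is one of the 33 with the higher barrier; in SMD acetonitrile raises this step's barrier.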